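`C[S:3]C(F)(F)F.C[C:5](=[O:6])[O:4][OH:8]`

On the sulfur S3 sit two carbon groups, a methyl and a trifluoromethyl, and on the peroxide oxygen O8 sit H8 and the other peroxide oxygen O4: `C[S:3]C(F)(F)F.C[C:5](=[O:6])[O:4][OH:8]>>C[S@@:3](C(F)(F)F)=[O:8].C[C:5]([OH:6])=[O:4]`. As drawn, from left to right, this step is an oxidation of a sulfide or thiophene at sulfur by a peracid.

All the molecules are drawn uncharged. The sulfide `C[S:3]C(F)(F)F` brings S3 to the reaction as its one reacting atom. Its trifluoromethyl carbon carries three fluorines and its methyl carbon three hydrogens, and these groups keep all their bonds as drawn. The peracid `C[C:5](=[O:6])[O:4][OH:8]` brings a chain of five reacting atoms: H8, O8, O4, C5 and O6. Its carbon C5 carries a methyl group, a double bond to O6 and a single bond to O4, and O4 links C5 to O8.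

Two bonds form and two break in this step. S3-O8 forms and O8-O4 breaks, so the peroxide link is lost and O8 passes from the peracid to the sulfur. O8-H8 breaks and H8-O6 forms, so the hydrogen on O8 goes to the oxygen that was the carbonyl oxygen. Within the acid part, C5-O6 drops to a single bond and O4-C5 rises to a double bond. The sulfur of `C[S@:3](=[O:8])C(F)(F)F` now bears three groups, the methyl, the trifluoromethyl and O8, with S3-O8 drawn as a double bond, and it is drawn as one of two mirror forms. The other product, `CC(=O)O`, is a carboxylic acid.

Barriers from the separated molecules, in electronic energy, in the gas phase, on geometries optimised at B3LYP-D3(BJ)/def2-SVP. -0.8 kcal/mol: by so much this step's barrier moves from B3LYP-D3(BJ)/def2-SVP, 13.3 kcal/mol, to B3LYP-D3(BJ)/def2-TZVP, 12.5 kcal/mol. Over 56 steps of the class, computed alike, that change has a median of +0.6 kcal/mol; its middle eight tenths run from -0.8 kcal/mol to +2.1 kcal/mol: this step lies at the lower edge of that span. For a next step of this class computed alike: add the class's median to the barrier at B3LYP-D3(BJ)/def2-SVP and allow for 1.5 kcal/mol: so near the sum came to the barrier at B3LYP-D3(BJ)/def2-TZVP in eight of ten or more of these steps. This step's own sum, 13.9 kcal/mol, misses its barrier at B3LYP-D3(BJ)/def2-TZVP by 1.4 kcal/mol: within the allowance.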